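What do the structures say before any number is brought in? The first partner is `FC(F)(F)[C:2]#[N+:7][O-:5]`. Its carbon C2 bears a trifluoromethyl group and is drawn with a triple bond to N7, which carries a formal positive charge; N7 in turn is bonded to O5, which carries the formal negative charge. The second partner is `CO[C:6]1=[CH:4]CCC1=O`, a five-membered carbon ring. Its double bond joins C4, which bears a hydrogen, and C6, which bears a methoxy group and sits next to the ring's carbonyl carbon.

The product is `CO[C@:6]12C(=O)CC[C@H:4]1[C:2](C(F)(F)F)=[N:7][O:5]2`. Reading it against the partners, C2-C4 forms and O5-C6 forms. C2-N7 drops to a double bond, and C4-C6 drops to a single bond. The reacting atoms C2, N7, O5, C6 and C4 make up a ring of five atoms at the transition state.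

That leaves open what a drawing cannot tell. Where on the path does the top of the energy lie? How high is it? Do the two new bonds change at one pace, or one after the other?

Before any figure can be weighed, its meaning has to be fixed. On the energies: energies are given in electronic energy at B3LYP-D3(BJ)/def2-SVP in the gas phase, unless something else is named, and a barrier is counted from the complex of the two partners. On the bonding measures: bond orders are Wiberg bond orders in the IAO basis and charges are IAO charges.

Now the path, from the reactant end. The place to look is the top of the profile, and the things to check there are the two gaps, from C2 to C4 and from O5 to C6. The calculation finds that at 18% of the stretch of the path in which the bonds change the electronic energy at B3LYP-D3(BJ)/def2-SVP in the gas phase is 8.2 kcal/mol above the complex of the two partners, with C2-C4 at 2.22 Å (bond order 0.27), O5-C6 at 2.75 Å (0.09). Is this point the saddle point itself? Yes: the transition state comes at 18% of the stretch of the path in which the bonds change.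

How high is the climb, then? At the level of the geometry it comes out as an 8.2 kcal/mol barrier in electronic energy above the complex of the two partners at B3LYP-D3(BJ)/def2-SVP in the gas phase. A sceptic wants a second opinion on such a figure, and single points on the same geometries give a 12.2 kcal/mol barrier in electronic energy above the complex of the two partners at ωB97M-V/def2-TZVP//B3LYP-D3(BJ)/def2-SVP in the gas phase.

Beyond the top, what needs to be known is how each of the two contacts stands on the product side of the path. The carbon-carbon contact and the oxygen-carbon contact are again read side by side. In the computed path, at 74% of the stretch of the path in which the bonds change the electronic energy at B3LYP-D3(BJ)/def2-SVP in the gas phase is 21.8 kcal/mol below the complex of the two partners, with C2-C4 at 1.55 Å (bond order 0.93), O5-C6 at 2.05 Å (0.45).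

There remains the question of sequence, which wants an answer drawn from the whole path. As for that, along the path C2-C4 changes before O5-C6.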